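`C[N@+:6](c1ccco1)([CH2:8][C:4]#[CH:7])[O-:1]>>C[N:6](c1ccco1)[O:1][CH:7]=[C:4]=[CH2:8]`

`C[N@+:6](Cc1ccccc1)([CH2:8][C:4]#[CH:7])[O-:1]>>C[N:6](Cc1ccccc1)[O:1][CH:7]=[C:4]=[CH2:8]`

The two reactions drawn here belong to one class: read from left to right, each is a [2,3] shift of propargylamine N-oxides to O-allenyl hydroxylamines.

Same core in both: N6 is a positively charged nitrogen carrying a methyl group, the oxide oxygen O1 with its negative charge, and a three-carbon chain attached through C8, with the triple bond C7-C4 at the chain's end. The bond changes are the same in the 2-furyl member and the benzyl member. C7-O1 forms, joining the terminal alkyne carbon to the oxide oxygen, and C8-N6 breaks. Along the chain, C4-C8 rises to a double bond and C7-C4 drops to a double bond.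

The one group changed is the remaining substituent on N6, the atom whose bond to C8 breaks. The 2-furyl group is a five-membered ring with one ring oxygen. The benzyl group is a six-membered carbon ring on a methylene link. In the 2-furyl member a ring carbon is bonded straight to N6; in the benzyl member the methylene carbon is, with the ring attached to that carbon.

Each product has a neutral N6 that keeps its methyl group and the varied group and stays bonded to O1. O1 now carries the allene chain C7, C4, C8, with a methylene end at C8.

Gaps of 1.0 kcal/mol or less are left uncalled; for either member a barrier is the height above the reactant at its lowest located minimum; the geometries come from the gas phase for both media; the numbers compared are electronic energies at B3LYP-D3(BJ)/def2-SVP.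

In the gas phase the calculation gives 10.8 kcal/mol for the 2-furyl member and 17.2 kcal/mol for the benzyl member: the two lie 6.4 kcal/mol apart, and the 2-furyl member has the lower barrier.

For the 2-furyl member the barrier in a conductor-like polarizable continuum model of acetonitrile is 13.5 kcal/mol, for the benzyl member it is 19.8 kcal/mol: the two lie 6.3 kcal/mol apart, and the 2-furyl member has the lower barrier.

Going from the gas phase to the conductor-like model of acetonitrile, the barrier of the 2-furyl member moves by +2.7 kcal/mol, that of the benzyl member by +2.6 kcal/mol; taken as the benzyl member's barrier less the 2-furyl member's, the gap is +6.4 kcal/mol in the gas phase and +6.3 kcal/mol in the conductor-like model of acetonitrile, a move of 0.1 kcal/mol.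

With 46 pairs of 36 reactions of this class counted, a gap moves by 0.4 kcal/mol in the median where a barrier moves by 2.7 kcal/mol (sizes alone), and by 0.7 kcal/mol or less in eight pairs of ten; 18 of the pairs have a gap that is called in the gas phase: in the conductor-like model of acetonitrile the order is kept in 14 of these, turned round in none and too close to call in 4; this pair is among those counted.

As for a further pair of this class, the gap in the conductor-like model of acetonitrile is estimated as the gap in the gas phase, plus or minus 0.7 kcal/mol in eight cases of ten; the barriers themselves move at least twice as far: 2.7 kcal/mol in the median against 0.4 kcal/mol; what is counted is what the change of medium does to a pair's gap, not the error of the continuum model.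

With 0.1 kcal/mol, the move of this pair's gap lies within the allowance of 0.7 kcal/mol; the pair's order holds: the 2-furyl member has the lower barrier in the gas phase and in the conductor-like model of acetonitrile.

How often such an estimate holds was counted on some computed cases of the class; for further cases it may hold less often.

With the geometries unchanged, a better level, ωB97M-V/def2-TZVP, gives gas-phase barriers of 21.1 kcal/mol for the 2-furyl member and 26.0 kcal/mol for the benzyl member.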